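`Cl[C:9]([CH:6]=[CH2:1])=[CH2:5].C1CC1[CH:7]=[O:8]`

A chlorine atom on C9 and a cyclopropyl ring on C7 are the groups that stand at the reacting atoms in `Cl[C:9]([CH:6]=[CH2:1])=[CH2:5].C1CC1[CH:7]=[O:8]>>Cl[C:9]1=[CH:6][CH2:1][O:8][C@@H:7](C2CC2)[CH2:5]1`. The step drawn here, read from left to right, is a hetero-Diels-Alder reaction of a diene with a heterodienophile.

What is each molecule? The diene `[CH2:1]=[CH:6][C:9](=[CH2:5])Cl` is a chain of four carbons, C5, C9, C6 and C1. Its double bonds are C5-C9 and C6-C1, and the single bond C9-C6 joins them. The chlorine atom sits on C9, an inner carbon of the chain, and C6 bears one hydrogen. C1 and C5 are methylene ends. The heterodienophile `[O:8]=[CH:7]C1CC1` is an aldehyde: C7 carries one hydrogen, the cyclopropyl ring and a double bond to O8.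

Which bonds change? Two bonds form. C5-C7 forms between one methylene end of the diene and the aldehyde carbon, and C1-O8 forms between the other methylene end and the aldehyde oxygen. No bond breaks outright. C5-C9 drops to a single bond, C6-C1 drops to a single bond, and C7-O8 drops to a single bond. C9-C6 rises to a double bond.

What shape do the reacting atoms take at the saddle point? There they form a ring of six atoms, and the shape is endo.

What is new in the product? The product `Cl[C:9]1=[CH:6][CH2:1][O:8][C@@H:7](C2CC2)[CH2:5]1` holds a ring of six atoms, five carbons and one oxygen. The chlorine atom stands on a ring carbon of the new double bond. O8 is now an ether oxygen between C1 and C7. C7 keeps the cyclopropyl ring and is now a stereocentre, drawn with one configuration.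

Geometries from B3LYP-D3(BJ)/def2-SVP; on them electronic energies in the gas phase, barriers from the separated molecules. Between B3LYP-D3(BJ)/def2-SVP and ωB97M-V/def2-TZVP this step's barrier moves by +4.8 kcal/mol: from 22.3 kcal/mol to 27.1 kcal/mol. For that change the class's median is +5.2 kcal/mol over 638 steps computed alike; eight of ten lie between +1.3 kcal/mol and +9.4 kcal/mol; this step lies inside that span. Add the class's median to a barrier at B3LYP-D3(BJ)/def2-SVP: in eight of ten or more of these steps the sum lay within 4.2 kcal/mol of the barrier at ωB97M-V/def2-TZVP; on a next step of the class allow for as much. For this step too the sum came within the allowance: 27.5 kcal/mol, 0.4 kcal/mol from its barrier at ωB97M-V/def2-TZVP.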